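Note to self, one step to think through: `C[N:5](C)Cc1ccoc1.C[CH2:6][Cl:2]>>C[N+:5](C)(Cc1ccoc1)[CH2:6]C.[Cl-:2]`. Seeing these structures, the forecaster thought that the amine nitrogen N5 would come in at the back of C6 and push chloride out.

The step drawn here, read from left to right, is a Menshutkin reaction (an amine with an alkyl halide). Partner A is `C[N:5](C)Cc1ccoc1`, which bears N5, and partner B is `C[CH2:6][Cl:2]`, which bears Cl2 and C6.

What can be read straight off the drawing: N5 carries two methyl groups and a methylene that links it to a furan ring. That ring has five members, one of them oxygen, and it takes no part in the bonds that change. C6 is the methylene carbon of the ethyl group and carries Cl2. N5-C6 forms and C6-Cl2 breaks, so N5 ends with a formal positive charge and Cl2 leaves as chloride.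

The forecaster reasoned that the methylene spacer would keep the furan ring out of conjugation with the nitrogen lone pair. It thought the ring would act as a mildly electron-withdrawing group, and it judged this amine slightly less nucleophilic than a trialkylamine with only small groups. The forecaster expected C6 to be reasonably open to attack from the back, with some resistance from the neighbouring methyl group. Chloride should be only a moderate leaving group, and that should push the barrier upward. The forecaster assumed that the carbon-chlorine bond would have to give way a good deal for the new nitrogen-carbon bond to pay for it. The forecaster pictured C6-Cl2 stretched well past its normal length and N5-C6 still long at the transition state. The forecaster guessed a figure for each of those two lengths, and it guessed a figure for the barrier above the complex. The forecaster concluded that the transition state would be central.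

Now the calculation. The path passes through a saddle point with a single imaginary frequency of 417i cm-1. Looking at that mode, of the stretching of the two forming and breaking bonds in the imaginary mode, N5-C6 makes up 50%.

Take the forming bond, which reaches an N5-C6 distance of 1.53 Å at the product end of the path. Next to that, the optimised structure has an N5-C6 distance of 2.32 Å at the transition state. The forecast of 2.10 Å for N5-C6 is 0.22 Å shorter than the calculated value.

Then the bond that breaks, which starts from a C6-Cl2 distance of 1.85 Å at the reactant end of the path. The optimised structure then carries a C6-Cl2 distance of 2.31 Å at the transition state. On this bond, the forecast of 2.40 Å for C6-Cl2 is 0.09 Å longer than the calculated value and counts as a hit.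

Lengths alone leave the bonding open. For that, the bond orders are of Wiberg's kind, in the IAO basis and the charges are IAO charges, at B3LYP-D3(BJ)/ma-def2-SVP (with p functions on hydrogen). The optimised structure carries a bond order of 0.27 for N5-C6 at the transition state and a bond order of 0.49 for C6-Cl2. Set against the two ends of the path, N5-C6 stands at 29% of its change in bond order, and C6-Cl2 stands at 48% of its change in bond order. The two forming and breaking bonds have made 38% of their change in bond order on average. The blind forecast that the transition state would be central does not hold: the transition state is early.

As for charge, partner A has given up 0.23 e of charge at the transition state, and partner B has taken up 0.23 e of charge at the transition state. Turning to the frontier orbitals of the two partners, the gap from the HOMO of partner B to the LUMO of partner A at B3LYP-D3(BJ)/ma-def2-SVP (with p functions on hydrogen), 8.1 eV, is larger than the gap from the HOMO of partner A to the LUMO of partner B at B3LYP-D3(BJ)/ma-def2-SVP (with p functions on hydrogen), 6.0 eV.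

Energies come next: barriers are counted from the complex of the two partners; the geometries were optimised in that medium too; unless something else is named they are given in electronic energy, in a conductor-like polarizable continuum model of acetonitrile, at ωB97M-V/def2-TZVP//B3LYP-D3(BJ)/ma-def2-SVP (with p functions on hydrogen). The cost of bending each partner into shape is worth writing down. The electronic distortion energy of partner B at B3LYP-D3(BJ)/ma-def2-SVP (with p functions on hydrogen) in a conductor-like polarizable continuum model of acetonitrile, 18.4 kcal/mol, is larger than that of partner A, 0.6 kcal/mol. Once distorted, the two partners meet with an electronic interaction energy of -11.2 kcal/mol between the two distorted partners at the transition state at B3LYP-D3(BJ)/ma-def2-SVP (with p functions on hydrogen) in a conductor-like polarizable continuum model of acetonitrile. Across the whole step, the calculation gives a -23.1 kcal/mol reaction energy in electronic energy between the minima at the two ends of the path at ωB97M-V/def2-TZVP//B3LYP-D3(BJ)/ma-def2-SVP (with p functions on hydrogen) in a conductor-like polarizable continuum model of acetonitrile.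

That leaves the climb itself. The first figure to note is a barrier of 7.7 kcal/mol in electronic energy above the separated molecules at B3LYP-D3(BJ)/ma-def2-SVP (with p functions on hydrogen) in a conductor-like polarizable continuum model of acetonitrile. The last one is a barrier of 16.9 kcal/mol in electronic energy above the complex of the two partners at ωB97M-V/def2-TZVP//B3LYP-D3(BJ)/ma-def2-SVP (with p functions on hydrogen) in a conductor-like polarizable continuum model of acetonitrile. The blind forecast of 24.0 kcal/mol for the barrier in electronic energy above the complex of the two partners at ωB97M-V/def2-TZVP//B3LYP-D3(BJ)/ma-def2-SVP (with p functions on hydrogen) in a conductor-like polarizable continuum model of acetonitrile lies 7.1 kcal/mol over the calculated value.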